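`FC(F)[CH2:5][OH:1].COC(=O)c1ccc([N:8]=[CH2:4])cc1`

C5 carries the difluoromethyl group and the oxygen O1 with its hydrogen H1, and H5 is one of the two hydrogens on C5. The imine nitrogen N8 sits on a benzene ring with a methyl ester group para to it, and C4 is a methylene end doubly bonded to N8. The reaction as drawn is `FC(F)[CH2:5][OH:1].COC(=O)c1ccc([N:8]=[CH2:4])cc1>>FC(F)[CH:5]=[O:1].COC(=O)c1ccc([NH:8][CH3:4])cc1`.

The step drawn here, read from left to right, is an uncatalysed transfer of two hydrogens from an alcohol to an imine.

H5-C5 and O1-H1 break, while H5-C4 and H1-N8 form. C5-O1 rises to a double bond and C4-N8 drops to a single bond.

The forecaster pictured one transition state carrying the whole event. The forecaster argued that the difluoromethyl group would make H1 easier to release and C5 a reluctant source of H5. The forecaster judged that the ester group would make C4 a better acceptor of H5 and N8 a weaker acceptor of H1. The forecaster reasoned that a transfer of H5 between two carbons would be intrinsically costly.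

The forecaster thought that H1 would be acidified and N8 basic relative to O1. It expected H1 to cross first and H5 to cross in a second phase of the same path, which would make the path two-staged. It reasoned that H5-C5 and H5-C4 should change together since hydride transfers between carbons should keep both partial bonds comparable. The forecaster judged that the overall reaction would be close to thermoneutral and expected a central transition state.

Now the path itself. The level is B3LYP-D3(BJ)/def2-SVP in the gas phase, the energies are given in electronic energy and a barrier is counted from the complex of the two partners, unless something else is named. Bond orders are Wiberg bond orders in the IAO basis and charges are IAO charges.

Where does the transition state lie? The transition state comes at 48% of the stretch of the path in which the bonds change. The atoms to watch there are H5 and H1. Once 48% of the stretch of the path in which the bonds change lies behind, the electronic energy at B3LYP-D3(BJ)/def2-SVP in the gas phase has come to 28.6 kcal/mol above the complex of the two partners; H5-C4 measures 1.53 Å (bond order 0.33), H1-N8 measures 1.13 Å (0.62), H5-C5 measures 1.26 Å (0.59), O1-H1 measures 1.40 Å (0.27). As for the position of the transition state, the blind forecast that the transition state would be central holds: judged by how far the bond changes have come at the transition state, 51% on average (under 40% early, over 60% late), the transition state is central; the per cent of the stretch says where it lies on the way, which is another measure.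

How high is the barrier? The calculation gives a 36.0 kcal/mol barrier at ωB97M-V/def2-TZVP//B3LYP-D3(BJ)/def2-SVP in the gas phase, in electronic energy, above the complex of the two partners, and beside it stands a 28.6 kcal/mol barrier at B3LYP-D3(BJ)/def2-SVP in the gas phase, in electronic energy, above the complex of the two partners. The blind forecast of 32.0 kcal/mol for the barrier in electronic energy above the complex of the two partners at B3LYP-D3(BJ)/def2-SVP in the gas phase lies 3.4 kcal/mol over the calculated value.

What of the two bonds at H1? H1-N8 has made half of its change by 41% of the stretch of the path in which the bonds change, and O1-H1 has made half of its change by 41% of that stretch.

And the two bonds at H5? H5-C5 has made half of its change by 55% of that stretch, and H5-C4 has made half of its change by 56% of that stretch. The blind forecast that the two bonds would change together along the path is left without a verdict here. On the shape of the path, the forecast that the path would run in two stages does not hold: along the path the bonds change in one stage.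

At a second point, look again at H5 and H1. Once 76% of the stretch of the path in which the bonds change lies behind, the electronic energy at B3LYP-D3(BJ)/def2-SVP in the gas phase has come to 16.1 kcal/mol above the complex of the two partners; H5-C4 measures 1.15 Å (bond order 0.79), H1-N8 measures 1.02 Å (0.80), H5-C5 measures 1.67 Å (0.14), O1-H1 measures 1.64 Å (0.09). At 76% of that stretch the path is not yet at its end: the energy there lies 20.3 kcal/mol above the minimum at the product end of the path. The step comes out with a reaction energy of -4.2 kcal/mol at B3LYP-D3(BJ)/def2-SVP in the gas phase, in electronic energy, between the minima at the two ends of the path. At this level and between these minima, the step lies on the downhill side of the forecast that the reaction would be close to thermoneutral.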